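The first partner, `Br/[CH:3]=[CH:5]/[CH:4]=[CH2:8]`, carries a bromine on C3 and hydrogens alone on C8, the other end of its four-carbon chain. The second partner, `O=C1OC[CH:9]=[CH:7]1`, has a ring double bond, C9-C7. There C7 stands next to the carbonyl group and C9 next to the ring methylene.

What must change? The reaction as drawn is `Br/[CH:3]=[CH:5]/[CH:4]=[CH2:8].O=C1OC[CH:9]=[CH:7]1>>O=C1OC[C@@H:9]2[CH2:8][CH:4]=[CH:5][C@@H:3](Br)[C@H:7]12`. As drawn, from left to right, this step is a Diels-Alder reaction. C8-C9 forms, and C3-C7 forms as well. C4-C5 rises to a double bond. C8-C4, C5-C3 and C9-C7 each drop to a single bond. The reacting atoms make a ring of six atoms at the transition state, and the path is exo.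

What should the energies be? The forecaster reasoned that the carbonyl group should activate the ring double bond. It reasoned too that a cyclic partner with cis geometry should be less activated than an open-chain one, so the barrier should sit a little above that of a well-activated pair. The forecaster reasoned that turning two pi bonds into two sigma bonds should release energy. It expected the fused rings and the bromine-bearing stereocentre to give some of that back.

How high is the barrier, then? Barriers are counted from the separated molecules; unless something else is named they are given in electronic energy, in the gas phase, at ωB97M-V/def2-TZVP//B3LYP-D3(BJ)/def2-SVP. The calculation arrives at a barrier in electronic energy above the separated molecules at ωB97M-V/def2-TZVP//B3LYP-D3(BJ)/def2-SVP in the gas phase that comes to 21.8 kcal/mol. The blind forecast of 22.0 kcal/mol for the barrier in electronic energy above the separated molecules at ωB97M-V/def2-TZVP//B3LYP-D3(BJ)/def2-SVP in the gas phase was 0.2 kcal/mol too high, which counts as a hit.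

Is that the one possible count? Two partners can meet and settle into a minimum before they react, and the count can start there. That count yields a barrier in electronic energy above the complex of the two partners at ωB97M-V/def2-TZVP//B3LYP-D3(BJ)/def2-SVP in the gas phase that comes to 25.2 kcal/mol. Counted from the complex of the two partners the barrier in electronic energy at B3LYP-D3(BJ)/def2-SVP in the gas phase is 5.4 kcal/mol higher than counted from the separated molecules. The depth of the complex is no sharp number here: in a double-zeta basis close partners borrow each other's basis functions, and that lowers both the complex and the transition state by a few kcal/mol against the separated molecules.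

What happens when the geometries stay fixed and the energy method changes? The barrier in electronic energy above the separated molecules in the gas phase, always with the saddle point and the minima on both sides as optimised at B3LYP-D3(BJ)/def2-SVP, comes to 14.8 kcal/mol at B3LYP-D3(BJ)/def2-SVP, 14.5 kcal/mol at B3LYP-D3(BJ)/6-31G(d), 18.9 kcal/mol at B3LYP-D3(BJ)/def2-TZVP, 21.0 kcal/mol at M06-2X/def2-TZVP and 21.8 kcal/mol at ωB97M-V/def2-TZVP. Taken one at a time, in electronic energy in the gas phase, the change from B3LYP-D3(BJ)/def2-SVP to B3LYP-D3(BJ)/6-31G(d)//B3LYP-D3(BJ)/def2-SVP moves the barrier, counted from the separated molecules, by 0.3 kcal/mol, which counts as about the same. Next, in electronic energy in the gas phase, the change from B3LYP-D3(BJ)/def2-SVP to B3LYP-D3(BJ)/def2-TZVP//B3LYP-D3(BJ)/def2-SVP raises the barrier, counted from the separated molecules, by 4.1 kcal/mol. Then, in electronic energy in the gas phase, the change from B3LYP-D3(BJ)/def2-SVP to M06-2X/def2-TZVP//B3LYP-D3(BJ)/def2-SVP raises the barrier, counted from the separated molecules, by 6.2 kcal/mol.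

What does a surrounding continuum do to the barrier? Going from the gas phase to a conductor-like polarizable continuum model of acetonitrile at B3LYP-D3(BJ)/def2-SVP, in electronic energy, moves the barrier, counted from the separated molecules, by 0.2 kcal/mol, which counts as about the same, while going from the gas phase to the SMD (solvation model based on density) continuum model of acetonitrile at B3LYP-D3(BJ)/def2-SVP, in electronic energy, moves the barrier, counted from the separated molecules, by 0.3 kcal/mol, which counts as about the same. Going from the gas phase to a conductor-like polarizable continuum model of toluene at B3LYP-D3(BJ)/def2-SVP, in electronic energy, moves the barrier, counted from the separated molecules, by 0.2 kcal/mol, which counts as about the same, while going from the gas phase to the SMD (solvation model based on density) continuum model of toluene at B3LYP-D3(BJ)/def2-SVP, in electronic energy, moves the barrier, counted from the separated molecules, by 0.8 kcal/mol, which counts as about the same.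

Where does the step lead? The calculation reaches the product `O=C1OC[C@@H]2CC=C[C@@H](Br)[C@H]12` with a reaction energy of -41.6 kcal/mol in electronic energy between the minima at the two ends of the path at ωB97M-V/def2-TZVP//B3LYP-D3(BJ)/def2-SVP in the gas phase. Beside it stands a reaction energy of -39.9 kcal/mol in electronic energy between the minima at the two ends of the path at B3LYP-D3(BJ)/def2-SVP in the gas phase. The third figure is a reaction energy of -45.0 kcal/mol in electronic energy between the separate, relaxed molecules of the two sides at ωB97M-V/def2-TZVP//B3LYP-D3(BJ)/def2-SVP in the gas phase. The blind forecast of -35.0 kcal/mol for the reaction energy in electronic energy between the separate, relaxed molecules of the two sides at ωB97M-V/def2-TZVP//B3LYP-D3(BJ)/def2-SVP in the gas phase was 10.0 kcal/mol too high.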